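Which bonds have to be made and broken in `COC(OC)c1ccc[n:8][c:2]1[N:9]=[N+:7]=[N-:4]>>COC(OC)c1ccc[n:8]2[c:2]1[n:9][n:7][n:4]2`? One bond is new: N8-N4 closes a ring, joining the ring nitrogen N8 to the terminal azide nitrogen N4. No bond has to break in the drawing, because C2-N9 and N7-N4 join the same atoms on both sides. The drawn product carries a new five-membered ring, fused to the six-membered ring of the reactant. The step drawn here, read from left to right, is an azide-tetrazole ring closure.

What has to be known next? How high is the saddle point on the way there, in which kind of energy, and counted from where? Each of these choices has to be named before a figure can mean anything. Barriers are counted from the reactant at its lowest located minimum; unless something else is named they are given in electronic energy, in the gas phase, at ωB97M-V/def2-TZVP//B3LYP-D3(BJ)/def2-SVP. On that footing the step has to cross a barrier of 19.9 kcal/mol in electronic energy above the reactant at its lowest located minimum at ωB97M-V/def2-TZVP//B3LYP-D3(BJ)/def2-SVP in the gas phase.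

What becomes of that figure once the vibrations enter? With their zero-point energy, the step shows a barrier of 19.3 kcal/mol in electronic energy with zero-point energy above the reactant at its lowest located minimum at ωB97M-V/def2-TZVP//B3LYP-D3(BJ)/def2-SVP in the gas phase. Going from electronic energy to electronic energy with zero-point energy at B3LYP-D3(BJ)/def2-SVP in the gas phase moves the barrier, counted from the reactant at its lowest located minimum, by 0.6 kcal/mol, which counts as about the same.

Enthalpy is the next kind to ask about. Here the calculation finds a barrier of 18.7 kcal/mol in enthalpy above the reactant at its lowest located minimum at ωB97M-V/def2-TZVP//B3LYP-D3(BJ)/def2-SVP in the gas phase. Going from electronic energy to enthalpy at B3LYP-D3(BJ)/def2-SVP in the gas phase lowers the barrier, counted from the reactant at its lowest located minimum, by 1.1 kcal/mol.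

And what of free energy? The step now shows a barrier of 20.0 kcal/mol in free energy (harmonic, 1 atm) above the reactant at its lowest located minimum at ωB97M-V/def2-TZVP//B3LYP-D3(BJ)/def2-SVP in the gas phase. Going from electronic energy to free energy (harmonic, 1 atm) at B3LYP-D3(BJ)/def2-SVP in the gas phase moves the barrier, counted from the reactant at its lowest located minimum, by 0.2 kcal/mol, which counts as about the same.

The soft vibrations need a separate look. The treatment of low modes after Grimme gives each vibration an entropy between that of a harmonic oscillator and that of a free rotor, closer to the rotor the softer the vibration, while zero-point energy and enthalpy stay harmonic. Treated this way, the step has a barrier of 19.9 kcal/mol in free energy (low modes after Grimme, 1 atm) above the reactant at its lowest located minimum at ωB97M-V/def2-TZVP//B3LYP-D3(BJ)/def2-SVP in the gas phase. Going from electronic energy to free energy (low modes after Grimme, 1 atm) at B3LYP-D3(BJ)/def2-SVP in the gas phase moves the barrier, counted from the reactant at its lowest located minimum, by 0.0 kcal/mol, which counts as about the same.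

Does the standard state matter as well? The harmonic treatment gives a barrier of 20.0 kcal/mol in free energy (harmonic, 1 M) above the reactant at its lowest located minimum at ωB97M-V/def2-TZVP//B3LYP-D3(BJ)/def2-SVP in the gas phase. The treatment after Grimme gives a barrier of 19.9 kcal/mol in free energy (low modes after Grimme, 1 M) above the reactant at its lowest located minimum at ωB97M-V/def2-TZVP//B3LYP-D3(BJ)/def2-SVP in the gas phase. For the shifts, going from electronic energy to free energy (harmonic, 1 M) at B3LYP-D3(BJ)/def2-SVP in the gas phase moves the barrier, counted from the reactant at its lowest located minimum, by 0.2 kcal/mol, which counts as about the same, and going from electronic energy to free energy (low modes after Grimme, 1 M) at B3LYP-D3(BJ)/def2-SVP in the gas phase moves the barrier, counted from the reactant at its lowest located minimum, by 0.0 kcal/mol, which counts as about the same.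

From where is all this counted? One molecule reacts here, so there are no separated partners to count from. The minimum at the reactant end of the path is a starting point of its own, and from it the step has a barrier of 19.9 kcal/mol in electronic energy above the minimum at the reactant end of the path at ωB97M-V/def2-TZVP//B3LYP-D3(BJ)/def2-SVP in the gas phase.

Where does the step lead? The step shows a reaction energy of 0.9 kcal/mol in electronic energy between the minima at the two ends of the path at B3LYP-D3(BJ)/def2-SVP in the gas phase. The step has a reaction energy of -4.9 kcal/mol in electronic energy between the minima at the two ends of the path at ωB97M-V/def2-TZVP//B3LYP-D3(BJ)/def2-SVP in the gas phase.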